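The forecaster could see the drawn structures, the bonds that change, and the level and medium at which an answer was wanted. It could see nothing of the calculation: no energy, no length, no bond order. The starting molecule is `CC(C)=NC(C)N`, and with labels on the reacting atoms the step reads `C[C:2](=[N:5][CH:9](C)[NH2:8])[CH3:3]>>[H]/[N:8]=[CH:9]/C.C[C:2]#[N:5].[CH4:3]`.

What has to happen can be read off the drawing. H8 sits on the amine nitrogen N8 and ends on the methyl carbon C3, so N8-H8 breaks and C3-H8 forms. C3-C2 breaks and sets the methyl group free as methane, `[CH4:3]`. C9-N5 breaks and divides what remains into `C[C:2]#[N:5]` and `[H]/[N:8]=[CH:9]/C`. C2-N5 is drawn double on the left and triple on the right. C9-N8 is drawn single on the left and double on the right. The reacting atoms C3, C2, N5, C9, N8 and H8 form a ring of six atoms at the transition state.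

How high would the barrier be? The forecaster reasoned that a carbon-carbon single bond must be given up while a hydrogen is handed to a methyl carbon. It thought that this carbon would be a poor acceptor of a proton. The forecaster judged that none of the groups at hand would help much. It pictured a transition state with much bond breaking that bond making would not pay back, and it expected a very high barrier.

Where would the atoms stand at the top? The forecaster thought that the detachment of the methyl group would be the most demanding part, so C3-C2 should be strongly stretched there. It expected C3-H8 to be well on its way, with H8 expected closer to carbon than to nitrogen. The forecaster concluded that a saddle point with both cleavages progressed and the hydrogen mostly handed over would be late.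

Now to the calculation, beginning with the geometry of the carbon-carbon bond. The optimised structures have a C3-C2 distance of 1.52 Å at the reactant end of the path and a C3-C2 distance of 2.36 Å at the transition state. On this length, the forecast of 2.15 Å for C3-C2 came out 0.21 Å too short.

The next question is where H8 stands. On the nitrogen side the structures show an N8-H8 distance of 1.02 Å at the reactant end of the path and an N8-H8 distance of 1.16 Å at the transition state. On the carbon side the saddle point has a C3-H8 distance of 1.55 Å, which can be set beside a C3-H8 distance of 1.10 Å at the product end of the path. The blind forecast of 1.40 Å for C3-H8 at the transition state came out 0.15 Å too short, which counts as a hit. But the guess that H8 would be closer to carbon than to nitrogen there does not hold.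

The fourth bond of the set, C9-N5, goes from a C9-N5 distance of 1.46 Å at the reactant end of the path to a C9-N5 distance of 2.04 Å at the transition state. The saddle point carries a single imaginary frequency of 826i cm-1. In that mode, of the stretching of the four forming and breaking bonds in the imaginary mode, C3-H8 makes up 54%, and of the stretching of the four forming and breaking bonds in the imaginary mode, N8-H8 makes up 38%.

What does the climb cost? A word on conventions comes ahead of the energy: what follows is electronic energy at ωB97M-V/def2-TZVP on geometries from B3LYP-D3(BJ)/def2-SVP in the gas phase wherever nothing else is named, with each barrier counted from the minimum at the reactant end of the path. The calculation finds a 77.3 kcal/mol barrier in electronic energy above the minimum at the reactant end of the path at ωB97M-V/def2-TZVP//B3LYP-D3(BJ)/def2-SVP in the gas phase. As to that height, the blind forecast of 70.0 kcal/mol for the barrier in electronic energy above the minimum at the reactant end of the path at ωB97M-V/def2-TZVP//B3LYP-D3(BJ)/def2-SVP in the gas phase came out 7.3 kcal/mol too low.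

How far has each bond come at the top? For this question, bond orders are Wiberg bond orders in the IAO basis and charges are IAO charges, at B3LYP-D3(BJ)/def2-SVP. For the two bonds to hydrogen, C3-H8 has made 31% of its change in bond order at the transition state, and N8-H8 has made 36% of its change in bond order. For the two bonds between heavy atoms, C9-N5 has made 65% of its change in bond order, and C3-C2 has made 70% of its change in bond order. Over the set, the four forming and breaking bonds have made 50% of their change in bond order on average. Regarding the place of the saddle point on the path, the blind forecast that the transition state would be late does not hold: the saddle point is central.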